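Let us put the step on the board: `COC(=O)[C:5](C)=[N+:8]=[N-:7].C[C:1]#[C:6]c1ncco1>>COC(=O)[C@:5]1(C)[N:8]=[N:7][C:1](C)=[C:6]1c1ncco1`. We look first at what sits on the reacting atoms. C5 carries a methyl group and a methyl ester group, and it is double-bonded to N8, which bears the formal positive charge. N7 stands at the end of that chain and bears the formal negative charge. On the alkyne, C1 carries a methyl group and C6 carries an oxazole ring, attached through the ring carbon between nitrogen and oxygen. The step drawn here, read from left to right, is a 1,3-dipolar cycloaddition of a diazo compound to an alkyne. Two bonds form, C5-C6 and N7-C1, and C5-N8 drops to a single bond while C1-C6 drops from a triple to a double bond. A five-membered ring closes through C5, N8, N7, C1 and C6, and C5 keeps its methyl and ester groups in that ring.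

What would one expect from these structures alone? The forecaster reasoned that the ester group would pull electron density from C5 and stabilise the diazo compound. It reasoned that this would make the dipole less reactive and raise the barrier. The forecaster thought that the oxazole ring would lower the empty orbital of the alkyne and help C5 bond to C6, though it was probably mistaken about C6, since the ring should make the far carbon, C1, the more electrophilic end. It expected the two alkyne substituents and the quaternary centre forming at C5 to cost energy at the transition state. The forecaster assumed that alkynes are poorer dipolarophiles than alkenes because their orbitals are bound more tightly. From all this it expected a barrier above that of a simple terminal alkyne. For the overall energy, the forecaster reasoned that trading two pi bonds for two single bonds should release energy. It expected the new ring and the lost conjugation of the diazo ester to take some of that gain away.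

Here we fix one convention: unless the sentence names something else, read every energy as electronic energy at ωB97M-V/def2-TZVP on geometries from B3LYP-D3(BJ)/def2-SVP in the gas phase and every barrier as measured from the complex of the two partners. The calculation finds a barrier that comes to 23.6 kcal/mol in electronic energy above the complex of the two partners at ωB97M-V/def2-TZVP//B3LYP-D3(BJ)/def2-SVP in the gas phase for this saddle point. The blind forecast of 20.0 kcal/mol for the barrier in electronic energy above the complex of the two partners at ωB97M-V/def2-TZVP//B3LYP-D3(BJ)/def2-SVP in the gas phase proved 3.6 kcal/mol too low.

Now we go through the kinds of energy at this one saddle point. Zero-point energy is the first term we bring in, and with it we read a barrier that comes to 23.5 kcal/mol in electronic energy with zero-point energy above the complex of the two partners at ωB97M-V/def2-TZVP//B3LYP-D3(BJ)/def2-SVP in the gas phase. The enthalpy of activation is the heat content of the saddle point minus that of the starting complex, with zero-point and thermal energy added to the electronic energy at both ends. For enthalpy we write a barrier that comes to 22.5 kcal/mol in enthalpy above the complex of the two partners at ωB97M-V/def2-TZVP//B3LYP-D3(BJ)/def2-SVP in the gas phase. Free energy comes next, with a barrier that comes to 25.5 kcal/mol in free energy (harmonic, 1 atm) above the complex of the two partners at ωB97M-V/def2-TZVP//B3LYP-D3(BJ)/def2-SVP in the gas phase. Treating the low modes after Grimme, we have a barrier that comes to 24.8 kcal/mol in free energy (low modes after Grimme, 1 atm) above the complex of the two partners at ωB97M-V/def2-TZVP//B3LYP-D3(BJ)/def2-SVP in the gas phase. The standard state is the last item on our list. With harmonic modes at the other standard state we write a barrier that comes to 25.5 kcal/mol in free energy (harmonic, 1 M) above the complex of the two partners at ωB97M-V/def2-TZVP//B3LYP-D3(BJ)/def2-SVP in the gas phase. With the Grimme low modes there we write a barrier that comes to 24.8 kcal/mol in free energy (low modes after Grimme, 1 M) above the complex of the two partners at ωB97M-V/def2-TZVP//B3LYP-D3(BJ)/def2-SVP in the gas phase.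

Now we go on to the end of the path. The step leads to a -40.2 kcal/mol reaction energy in electronic energy between the minima at the two ends of the path at B3LYP-D3(BJ)/def2-SVP in the gas phase. We then read a -46.6 kcal/mol reaction energy in electronic energy between the minima at the two ends of the path at ωB97M-V/def2-TZVP//B3LYP-D3(BJ)/def2-SVP in the gas phase. The blind forecast of -41.0 kcal/mol for the reaction energy in electronic energy between the minima at the two ends of the path at ωB97M-V/def2-TZVP//B3LYP-D3(BJ)/def2-SVP in the gas phase proved 5.6 kcal/mol too high.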